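`CC1(C2CC2)CC[C:9](=[O+:7][O-:6])CC1`

The bonds at stake are C9-O6 and C9-O7 in `CC1(C2CC2)CC[C:9](=[O+:7][O-:6])CC1>>CC1(C2CC2)CC[C:9]2(CC1)[O:7][O:6]2`. C9-O6 forms and C9-O7 drops to a single bond. The step drawn here, read from left to right, is a closure of a carbonyl oxide to a dioxirane. The two oxygens stay bonded to each other on both sides, no hydrogen moves, and no carbon-carbon bond changes in the drawing. As drawn, O7 carries a formal positive charge and O6 a formal negative one; the product carries neither.

The drawn reactant has a six-membered carbon ring, and one ring carbon bears a methyl group and a cyclopropyl group. That carbon stands opposite C9, whose other two carbon neighbours are methylene groups. The product has a new three-membered ring made of one carbon and two oxygens.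

How long is C9-O6 at the transition state, measured against the finished bond? The optimised structure has a C9-O6 distance of 2.02 Å at the transition state, and the path runs on to a C9-O6 distance of 1.40 Å at the product end of the path. Bond orders and charges give the next view of this structure: the bond orders are of Wiberg's kind, in the IAO basis and the charges are IAO charges. How far has C9-O6 come there, and what has become of C9-O7, drawn double in the reactant? The transition state shows a C9-O6 bond order of 0.34 at the transition state and a C9-O7 bond order of 1.34. C9-O6 stands at 7% of its change in bond order, and the saddle point is early.

As O6 closes onto C9, which of the two atoms changes its charge? The calculation has a charge of 0.30 e on C9 at the reactant end of the path and a charge of 0.43 e on C9 at the transition state. For the oxygen it has a charge of -0.46 e on O6 at the reactant end of the path and a charge of -0.45 e on O6 at the transition state. Do the bonds change in one stage or in several? Along the path the bonds change in one stage.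

How high is the climb to the saddle point? Energies are given in electronic energy at B3LYP-D3(BJ)/def2-SVP in the gas phase and a barrier is counted from the reactant at its lowest located minimum, unless something else is named. Level after level on the same structures (the saddle point and the minima on both sides, from B3LYP-D3(BJ)/def2-SVP), the barrier in electronic energy above the reactant at its lowest located minimum in the gas phase reads 21.8 kcal/mol at B3LYP-D3(BJ)/def2-SVP, 21.0 kcal/mol at B3LYP/6-31G(d), 20.9 kcal/mol at B3LYP-D3(BJ)/def2-TZVP and 19.2 kcal/mol at ωB97M-V/def2-TZVP. Does a surrounding continuum move this barrier? At B3LYP-D3(BJ)/def2-SVP, in electronic energy, the SMD (solvation model based on density) continuum model of acetonitrile in place of the gas phase moves the barrier, counted from the reactant at its lowest located minimum, by 0.6 kcal/mol: the two values count as about the same. Where, finally, does the step end? Beyond the saddle point the path arrives at the closed ring, with a reaction energy of -20.6 kcal/mol between the reactant and the product, each at its lowest located minimum, in electronic energy at B3LYP-D3(BJ)/def2-SVP in the gas phase.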